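The question is which bonds change in the step `CN(C)C(=O)[C:1]1=[CH:2][CH:9]=[CH:4][CH2:7][CH2:8]1.[CH2:12]=[CH2:13]>>CN(C)C(=O)[c:1]1[cH:2][cH:9][cH:4][cH:7][cH:8]1.[CH3:12][CH3:13]`, and how high its barrier stands. The dimethylamide group sits on C1, a ring carbon that carries no hydrogen and is doubly bonded to C2. On its other side C1 is bonded to C8, a methylene carbon, and C8 is bonded to C7, the other methylene carbon of the ring. C7 is bonded to C4, and C4 is doubly bonded to C9. The ring has six members, in the sequence C1, C2, C9, C4, C7, C8. Its two double bonds are joined through C2-C9, so C1, C2, C9 and C4 make up a conjugated diene with the dimethylamide group at one end. The partner is ethene, with C12 and C13 doubly bonded and no substituent on either.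

Each methylene carbon bears two hydrogens, and one on each is named here: H7 on C7 and H8 on C8. On the right of the arrow stands ethane, with the former H7 on C12 and the former H8 on C13, next to a benzene ring that still bears the dimethylamide group. Two hydrogens from neighbouring ring carbons therefore end up on the two carbons of ethene. C12-C13 drops to a single bond. No bond of the dimethylamide group changes as drawn.

Energies are electronic, at B3LYP-D3(BJ)/def2-SVP; the barrier is counted from the complex of the two partners; each number in a solvent rests on single points at the gas-phase geometries and is set against the gas phase; 0.5 kcal/mol or less counts as about the same. The calculation finds a barrier of 27.5 kcal/mol in the gas phase. Acetonitrile lowers the barrier by 0.2 kcal/mol in the conductor-like model and lowers it by 0.7 kcal/mol in SMD: the first counts as about the same as in the gas phase. Toluene lowers the barrier by 0.1 kcal/mol in the conductor-like model and lowers it by 0.8 kcal/mol in SMD: the first counts as about the same as in the gas phase. In the conductor-like model the barrier comes out about the same in acetonitrile and in toluene: 0.1 kcal/mol apart. By charge is meant the IAO charge. The named atoms are the ring carbons C1, C2, C9, C4, C7 and C8, the hydrogens H7 and H8, and the ethene carbons C12 and C13; at them H7-C7 and C8-H8 break, H7-C12 and H8-C13 form, C7-C8, C7-C4, C8-C1 and C2-C9 gain double-bond character, and C12-C13, C1-C2 and C9-C4 drop in order. At the transition state the named atoms bear about as much charge, signs aside, as at the reactant end of the path. In every 100 steps computed alike whose named atoms bear about as much charge, signs aside, at the transition state, acetonitrile in the conductor-like model lowers the barrier in 46, raises it in 18 and leaves it about the same in 36: this step belongs to the 36 with about the same barrier; in SMD acetonitrile lowers this step's barrier. This step's gas-phase barrier is better taken from ωB97M-V/def2-TZVP, which on the same geometries gives 36.9 kcal/mol.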